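`CCC[CH2:2][S:8][S@:1](C(C)(C)C)=[O:4]>>CCC[CH:2]=[S:8].CC(C)(C)[S:1][OH:4]`

`CC(C)(C)[S@@:1](=[O:4])[S:8][CH2:2]c1ccccc1>>CC(C)(C)[S:1][OH:4].c1ccc([CH:2]=[S:8])cc1`

Read from left to right, both reactions drawn here are of one class: each is a syn elimination of a thiosulfinate over five centres, giving a thiocarbonyl compound and a sulfenic acid.

Same in both the propyl member and the phenyl member: a tert-butyl group sits on S1, which carries O4 through a double bond and is joined by a single bond to a second sulfur, S8. S8 is bonded to the methylene carbon C2, and H2 is one of the two hydrogens on C2. Five atoms react, C2, H2, O4, S1 and S8, and they form a ring of five atoms at the transition state. The bond changes are also shared: H2-O4 forms, H2-C2 breaks and S8-S1 breaks, while C2-S8 rises to a double bond and S1-O4 drops to a single bond.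

The one change is the group on C2. The propyl member has a propyl chain there, and the phenyl member has a phenyl ring. Either group is bonded directly to C2, an atom of the reacting ring, and none of the group's own bonds is among those drawn as changing. Products: the propyl member gives butanethial, the phenyl member gives thiobenzaldehyde, and each also gives the same sulfenic acid, with the tert-butyl group on S1, S1 bonded to O4, and the former H2 on O4.

Each structure is the one optimised at B3LYP-D3(BJ)/def2-SVP, whatever the level of its energy; a gap is called only where it is larger than 1.0 kcal/mol; the zero of both barriers is the reactant at its lowest located minimum; the numbers compared are electronic energies in the gas phase.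

The barriers at M06-2X/def2-TZVP are 25.7 kcal/mol for the propyl member and 22.8 kcal/mol for the phenyl member, a gap of 2.9 kcal/mol with the phenyl member as the lower.

At ωB97M-V/def2-TZVP one finds a barrier of 27.8 kcal/mol for the propyl member and of 24.9 kcal/mol for the phenyl member; the gap is 2.9 kcal/mol, and the lower barrier is the phenyl member's.

The barriers move by +2.1 kcal/mol for the propyl member and by +2.1 kcal/mol for the phenyl member between M06-2X/def2-TZVP and ωB97M-V/def2-TZVP; the gap, the phenyl member's barrier less the propyl member's, stays at -2.9 kcal/mol: unchanged to the tenth.

Across 87 counted pairs of 71 reactions in this class, the median size of a barrier's move is 2.1 kcal/mol, that of a gap's move 0.1 kcal/mol; 0.3 kcal/mol or less is the move of eight gaps in ten; taken over the 49 pairs whose gap is called at M06-2X/def2-TZVP: the same order at ωB97M-V/def2-TZVP in 47, the other order in none, too close to call in 2; this pair is among those counted.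

For a further pair of this class, carry the gap over from M06-2X/def2-TZVP to ωB97M-V/def2-TZVP unchanged and allow 0.3 kcal/mol, which covers eight cases of ten; a barrier by itself moves by 2.1 kcal/mol in the median, at least twice as far as a gap (0.1 kcal/mol); none of these numbers says how accurate either level is.

With 0.0 kcal/mol, the move of this pair's gap lies within the allowance of 0.3 kcal/mol; the pair's order holds: the phenyl member has the lower barrier at M06-2X/def2-TZVP and at ωB97M-V/def2-TZVP.

How often such an estimate holds was counted on some computed cases of the class; for further cases it may hold less often.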